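`CC/[CH:1]=[N+:3](/C)[O-:4].FC(F)(F)[CH:2]=[CH2:9]`

I look at the reacting atoms as drawn. C1 carries an ethyl group and a hydrogen, and it is double-bonded to N3. N3 carries a methyl group and a positive charge. O4 sits on N3 with a negative charge. On the other molecule, C2 carries the trifluoromethyl group, and C9 is a bare methylene end. I write the reaction down: `CC/[CH:1]=[N+:3](/C)[O-:4].FC(F)(F)[CH:2]=[CH2:9]>>CC[C@H:1]1[N:3](C)[O:4][CH2:9][C@@H:2]1C(F)(F)F`.

The step drawn here, read from left to right, is a 1,3-dipolar cycloaddition of a nitrone to an alkene.

I read the new bonds off the drawing. C1-C2 forms. O4-C9 forms. C1-N3 drops to a single bond, and C2-C9 drops to a single bond. A ring of five atoms closes: C1, C2, C9, O4 and N3. That settles the connectivity, and I commit to it.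

How high is the climb? I have a blind forecast to set against the number. The forecaster reasoned that the trifluoromethyl group would lower the alkene's unoccupied orbital. That electronic match should bring the barrier down. Joining the two substituted carbons C1 and C2 should cost something in return. The forecaster argued that swapping pi bonds for sigma bonds would make the step clearly exothermic.

Now I need a number. The setting, unless another is named: electronic energy, ωB97M-V/def2-TZVP//B3LYP-D3(BJ)/def2-SVP, the gas phase, with a barrier measured from the separated molecules. The calculation finds a barrier that comes to 10.1 kcal/mol above the separated molecules, in electronic energy at ωB97M-V/def2-TZVP//B3LYP-D3(BJ)/def2-SVP in the gas phase. The blind forecast of 13.0 kcal/mol for the barrier in electronic energy above the separated molecules at ωB97M-V/def2-TZVP//B3LYP-D3(BJ)/def2-SVP in the gas phase lies 2.9 kcal/mol over the calculated value.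

That is the bare energy of the saddle point. I keep the same zero and change the kind of energy, one rung at a time. The first rung brings a barrier that comes to 11.6 kcal/mol above the separated molecules, in electronic energy with zero-point energy at ωB97M-V/def2-TZVP//B3LYP-D3(BJ)/def2-SVP in the gas phase. The second rung holds a barrier that comes to 10.9 kcal/mol above the separated molecules, in enthalpy at ωB97M-V/def2-TZVP//B3LYP-D3(BJ)/def2-SVP in the gas phase. Then comes a barrier that comes to 24.6 kcal/mol above the separated molecules, in free energy (harmonic, 1 atm) at ωB97M-V/def2-TZVP//B3LYP-D3(BJ)/def2-SVP in the gas phase. The low modes get their own treatment, and that yields a barrier that comes to 25.3 kcal/mol above the separated molecules, in free energy (low modes after Grimme, 1 atm) at ωB97M-V/def2-TZVP//B3LYP-D3(BJ)/def2-SVP in the gas phase.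

One choice remains. The standard state of a free energy for dissolved species is the reference concentration assigned to each of them, here the molar one in place of a fixed gas pressure. The harmonic count on that reference gives a barrier that comes to 22.7 kcal/mol above the separated molecules, in free energy (harmonic, 1 M) at ωB97M-V/def2-TZVP//B3LYP-D3(BJ)/def2-SVP in the gas phase. The Grimme count on it gives a barrier that comes to 23.4 kcal/mol above the separated molecules, in free energy (low modes after Grimme, 1 M) at ωB97M-V/def2-TZVP//B3LYP-D3(BJ)/def2-SVP in the gas phase.

Everything so far starts from the separated molecules. I move the zero now. The two partners also form a complex at the head of the path, and I count from there. The bare energy then shows a barrier that comes to 16.3 kcal/mol above the complex of the two partners, in electronic energy at ωB97M-V/def2-TZVP//B3LYP-D3(BJ)/def2-SVP in the gas phase. The harmonic free energy on the molar reference shows a barrier that comes to 19.1 kcal/mol above the complex of the two partners, in free energy (harmonic, 1 M) at ωB97M-V/def2-TZVP//B3LYP-D3(BJ)/def2-SVP in the gas phase.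

Where does the step lead? The step delivers a reaction energy that comes to -28.7 kcal/mol between the minima at the two ends of the path, in electronic energy at ωB97M-V/def2-TZVP//B3LYP-D3(BJ)/def2-SVP in the gas phase. I also note a reaction energy that comes to -34.9 kcal/mol between the separate, relaxed molecules of the two sides, in electronic energy at ωB97M-V/def2-TZVP//B3LYP-D3(BJ)/def2-SVP in the gas phase. The blind forecast of -26.0 kcal/mol for the reaction energy in electronic energy between the separate, relaxed molecules of the two sides at ωB97M-V/def2-TZVP//B3LYP-D3(BJ)/def2-SVP in the gas phase lies 8.9 kcal/mol over the calculated value.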